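I start from the drawing: `C[N+:7](C)([O-:1])[CH2:3]/[CH:6]=[CH:5]/c1cccc(F)c1>>C[N:7](C)[O:1][C@@H:5](c1cccc(F)c1)[CH:6]=[CH2:3]`. N7 carries two methyl groups and O1, with a formal plus charge on N7 and a formal minus charge on O1. C3 is a methylene group on N7, and it is joined to C6. C6 is double-bonded to C5, and C5 bears the aryl ring with its fluorine in the meta position. Now the changes. C5-O1 forms and C3-N7 breaks. C6-C3 rises to a double bond, and C5-C6 drops to a single bond. O1 stays on N7, which is neutral on the right.

As drawn, from left to right, this step is a [2,3]-Meisenheimer rearrangement of an allylic amine oxide.

What would a reader of the structures alone expect? The forecaster reasoned that the ring on C5 should spread the negative charge developing in the allyl part. The meta fluorine was thought to give a mild extra help. The forecaster expected this to ease the transition state. The forecaster pictured the reactant as a charge-separated species with a weak nitrogen-oxygen bond. Its conversion into a neutral product with a new carbon-oxygen bond should release energy. The terminal vinyl group would lose conjugation with the ring and should take part of that back. The forecaster expected the release to outweigh that loss. The forecaster inferred one figure for the barrier and one for the reaction energy.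

I need a number now. Barriers are counted from the reactant at its lowest located minimum; unless something else is named they are given in electronic energy, in the gas phase, at ωB97M-V/def2-TZVP//B3LYP-D3(BJ)/def2-SVP. The saddle point stands at a barrier of 20.4 kcal/mol in electronic energy above the reactant at its lowest located minimum at ωB97M-V/def2-TZVP//B3LYP-D3(BJ)/def2-SVP in the gas phase. The blind forecast of 20.0 kcal/mol for the barrier in electronic energy above the reactant at its lowest located minimum at ωB97M-V/def2-TZVP//B3LYP-D3(BJ)/def2-SVP in the gas phase lies 0.4 kcal/mol under the calculated value and counts as a hit.

Now I walk through the kinds of energy. I commit to a barrier of 18.7 kcal/mol in electronic energy with zero-point energy above the reactant at its lowest located minimum at ωB97M-V/def2-TZVP//B3LYP-D3(BJ)/def2-SVP in the gas phase for the next rung. The rung after that carries a barrier of 18.6 kcal/mol in enthalpy above the reactant at its lowest located minimum at ωB97M-V/def2-TZVP//B3LYP-D3(BJ)/def2-SVP in the gas phase. The free energy of activation is the difference in Gibbs free energy between the saddle point and the starting minimum, the quantity that governs the rate of the step. Going from electronic energy to free energy (harmonic, 1 atm) at B3LYP-D3(BJ)/def2-SVP in the gas phase lowers the barrier, counted from the reactant at its lowest located minimum, by 1.9 kcal/mol. That brings me to a barrier of 18.5 kcal/mol in free energy (harmonic, 1 atm) above the reactant at its lowest located minimum at ωB97M-V/def2-TZVP//B3LYP-D3(BJ)/def2-SVP in the gas phase. I treat the low modes next and note a barrier of 18.6 kcal/mol in free energy (low modes after Grimme, 1 atm) above the reactant at its lowest located minimum at ωB97M-V/def2-TZVP//B3LYP-D3(BJ)/def2-SVP in the gas phase. For the standard state I note a barrier of 18.5 kcal/mol in free energy (harmonic, 1 M) above the reactant at its lowest located minimum at ωB97M-V/def2-TZVP//B3LYP-D3(BJ)/def2-SVP in the gas phase. With both treatments I note a barrier of 18.6 kcal/mol in free energy (low modes after Grimme, 1 M) above the reactant at its lowest located minimum at ωB97M-V/def2-TZVP//B3LYP-D3(BJ)/def2-SVP in the gas phase.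

Where does the count start? I try the end of the path itself and get a barrier of 20.4 kcal/mol in electronic energy above the minimum at the reactant end of the path at ωB97M-V/def2-TZVP//B3LYP-D3(BJ)/def2-SVP in the gas phase.

Now to where the step leads. I write down a -12.6 kcal/mol reaction energy in electronic energy between the minima at the two ends of the path at B3LYP-D3(BJ)/def2-SVP in the gas phase. The path ends with a -11.4 kcal/mol reaction energy in electronic energy between the minima at the two ends of the path at ωB97M-V/def2-TZVP//B3LYP-D3(BJ)/def2-SVP in the gas phase. The two sides stand at a -11.4 kcal/mol reaction energy in electronic energy between the separate, relaxed molecules of the two sides at ωB97M-V/def2-TZVP//B3LYP-D3(BJ)/def2-SVP in the gas phase. The blind forecast of -28.0 kcal/mol for the reaction energy in electronic energy between the separate, relaxed molecules of the two sides at ωB97M-V/def2-TZVP//B3LYP-D3(BJ)/def2-SVP in the gas phase lies 16.6 kcal/mol under the calculated value.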